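I start with what is drawn. The reactant is `C[C:5]1=[CH:8][C:1]1(C)[CH:9](C)[CH3:6]`, a three-membered ring of C1, C5 and C8. C5 carries a methyl group and is double-bonded to C8. C8 carries one hydrogen. C1 is the saturated ring carbon; it holds a methyl group and the isopropyl carbon C9. C9 in turn bears two methyl groups, and one of them is C6 with the hydrogen H6.

Now the products: `C[C:5]1=[C:1](C)[CH2:8]1` and `C[CH:9]=[CH2:6]`. I go through the bonds one at a time. C9-C1 breaks, which frees the side chain from the ring. C6-H6 breaks. C8-H6 forms, which puts H6 on the ring. C9-C6 rises to a double bond, and that makes propene. Inside the ring, C5-C1 rises to a double bond and C5-C8 drops to a single bond. The ring stays three-membered, and C8 ends as its saturated carbon.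

That leaves me with questions. Where on the path does the transition state lie? How far has H6 travelled from C6 to C8 there? How long is C9-C1 at that point? How high is the barrier?

I fix the conventions and then walk. For the energies: unless something else is named, an energy here is an electronic energy at B3LYP-D3(BJ)/def2-SVP in the gas phase, and a barrier is counted from the minimum at the reactant end of the path. For the bonds: by bond order is meant the Wiberg bond order in the IAO basis.

I begin at the reactant end and look at three things: the distance from H6 to C8, the bond from H6 to C6, and the link of the side chain to the ring. In the calculation, at 2% of the stretch of the path in which the bonds change the electronic energy at B3LYP-D3(BJ)/def2-SVP in the gas phase is 16.3 kcal/mol above the minimum at the reactant end of the path, with C8-H6 at 1.91 Å (bond order 0.05), C6-H6 at 1.11 Å (0.91), C9-C1 at 1.70 Å (0.91).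

I note that and move on. Next I want the top of the path, and the same three bonds there. The transition state lies at 47% of the stretch of the path in which the bonds change. At the summit, at 47% of the stretch of the path in which the bonds change the electronic energy at B3LYP-D3(BJ)/def2-SVP in the gas phase is 55.2 kcal/mol above the minimum at the reactant end of the path, with C8-H6 at 1.26 Å (bond order 0.60), C6-H6 at 1.53 Å (0.34), C9-C1 at 2.03 Å (0.50).

How do the two bonds to H6 compare at the saddle point? The computed bond orders say that C6-H6 and C8-H6 are about equally far along at the transition state. As for the saddle point's place among the bond changes, judged by how far the bond changes have come, the transition state is central.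

Does anything interrupt the walk, a second hump or a resting place? Followed from end to end, the path has a single stage.

The barrier is what remains. The path's own level yields a barrier of 55.2 kcal/mol in electronic energy above the minimum at the reactant end of the path at B3LYP-D3(BJ)/def2-SVP in the gas phase. On the same geometries, the second level returns a barrier of 62.4 kcal/mol in electronic energy above the minimum at the reactant end of the path at ωB97M-V/def2-TZVP//B3LYP-D3(BJ)/def2-SVP in the gas phase.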